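The forecaster had the drawn structures, the list of bonds that change, the level and the medium, and no number from the calculation. The drawn step is `CC(C)(C)O[C@@:9](Oc1ccccc1)([NH2+:3][C@@H]1C=C(C(F)(F)F)C=NC1=O)[O-:7].c1cc[nH:1][c:5](=[O:11])c1>>CC(C)(C)O[C@@:9](Oc1ccccc1)([NH:3][C@@H]1C=C(C(F)(F)F)C=NC1=O)[OH:7].c1cc[n:1][c:5]([OH:11])c1`. In the substrate C9 carries O7 with a formal negative charge and N3 with a formal positive charge, beside a tert-butoxy group and a phenoxy group. N3 holds H3 and joins a six-membered ring that bears the trifluoromethyl group. In the pyridone H1 sits on N1, and O11 is the oxygen on C5. On the right-hand side the former H1 stands on O7 and the former H3 on O11, so two bonds form, O7-H1 and H3-O11, and two break, N3-H3 and N1-H1. The step is a proton relay by way of 2-pyridone that turns a zwitterionic tetrahedral adduct into the neutral form.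

The forecaster pictured the pyridone acting as a shuttle at both of its ends. The forecaster judged the charge separation in the substrate to be very unfavourable. It reasoned that O7 should be by far the strongest base present. It thought the proton on N3 quite acidic, since that nitrogen carries an electron-poor ring. Both transfers should therefore meet hardly any intrinsic barrier. The forecaster expected the main cost to be the tightening of the ring of contacts and the mismatch between the two proton motions. Zero-point loss in the two stretching modes could erase much of the electronic barrier. The forecaster concluded from this what the free energy barrier should be.

The forecaster expected the two transfers to be uneven, with H1 moving first. It reasoned that O7 should pull hard on H1. The pyridone anion character that results should make O11 more basic, and that should then draw H3 off N3. So N1-H1 should be clearly stretched at the saddle point, while N3-H3 should be only moderately stretched.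

The coordinates and energies are those of the neural network potential OrbMol v2. Gas-phase free energy (low modes treated after Grimme, 298 K, 1 atm) is meant, counted from the starting minimum, except where stated; at the reactant end the molecules lie together as a single complex.

Across the whole step the calculation gives a reaction energy of -3.3 kcal/mol from one end of the path to the other, with the products still together as one complex. The climb comes out as a barrier of 1.6 kcal/mol. The blind forecast of 3.5 kcal/mol for the barrier lies 1.9 kcal/mol over the calculated value. The path began from one starting conformer.

The two new bonds are the next thing to look at. H3-O11 in the transition structure, 1.19 Å, is shorter than O7-H1, 1.43 Å. Their final values are an O7-H1 distance of 1.00 Å at the product end of the path and an H3-O11 distance of 0.99 Å in the path's last minimum.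

Bond orders are of Wiberg's kind, by GFN2-xTB. On the forming side stand a bond order of 0.22 for O7-H1 at the saddle and a bond order of 0.47 for H3-O11. On the breaking side come a bond order of 0.40 for N3-H3 and a bond order of 0.67 for N1-H1. Beside them stand a bond order of 1.22 for C9-O7 and a bond order of 1.32 for O11-C5.

Now N3-H3, the bond to the proton on the substrate. Here the computation yields N3-H3 of length 1.05 Å at the reactant end of the path and an N3-H3 distance of 1.32 Å at the saddle. The guess of 1.15 Å for N3-H3 is 0.17 Å shorter than the calculated value.

The pyridone supplies the other bond that breaks, N1-H1. Its two distances are an N1-H1 distance of 1.04 Å at the path's reactant end and an N1-H1 distance of 1.11 Å in the transition structure. The guess of 1.30 Å for N1-H1 is 0.19 Å longer than the calculated value. The forecast that H1 would move first did not hold, since H3 is further along at the saddle. The potential mimics ωB97M-V/def2-TZVPD. To agree with DFT on steps of this kind, the energy of the saddle point was lowered by three tenths of a kcal/mol.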